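Take nothing on trust and begin with the drawing: `[H]/[N:9]=[CH:4]\C.N/[CH:6]=[CH:5]\O>>C/[C-:4]=[NH+:9]/[CH:6](N)[CH2:5]O`. What stands on the reacting atoms? C4 carries a methyl group and H4, and it is double-bonded to N9, which has one hydrogen of its own. In the other molecule, C6 bears an amino group, C5 bears a hydroxyl group, and the two carbons share a double bond. What has to change can also be read off. N9-C6 forms, H4-C5 forms, C4-H4 breaks, and C5-C6 drops to a single bond. The product as drawn has a formal negative charge on C4 and a formal positive charge on N9.

The drawing stops there, and a barrier is always a barrier at some level. The saddle point and the minima on both sides were optimised at B3LYP-D3(BJ)/def2-SVP, and every other level in this account is a single point on those structures. What has to be known? How high is the barrier at the level that made the structures, how high is it at each other level, and how far apart are those numbers?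

Barriers are counted from the separated molecules; unless something else is named they are given in electronic energy, in the gas phase, at B3LYP-D3(BJ)/def2-SVP. For the level that made the structures, the calculation finds a 42.8 kcal/mol barrier in electronic energy above the separated molecules at B3LYP-D3(BJ)/def2-SVP in the gas phase. Staying with the same basis set, the same structures carry a 47.1 kcal/mol barrier in electronic energy above the separated molecules at B3LYP/def2-SVP//B3LYP-D3(BJ)/def2-SVP in the gas phase. Two levels remain, each with another functional and another basis set. One of them assigns this saddle point a 50.5 kcal/mol barrier in electronic energy above the separated molecules at M06-2X/def2-TZVP//B3LYP-D3(BJ)/def2-SVP in the gas phase. The other assigns it a 50.1 kcal/mol barrier in electronic energy above the separated molecules at ωB97M-V/def2-TZVP//B3LYP-D3(BJ)/def2-SVP in the gas phase.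

How large is each shift from the level of the geometry? Taking the levels in the same order, in electronic energy in the gas phase, the change from B3LYP-D3(BJ)/def2-SVP to B3LYP/def2-SVP//B3LYP-D3(BJ)/def2-SVP raises the barrier, counted from the separated molecules, by 4.2 kcal/mol. Then, in electronic energy in the gas phase, the change from B3LYP-D3(BJ)/def2-SVP to M06-2X/def2-TZVP//B3LYP-D3(BJ)/def2-SVP raises the barrier, counted from the separated molecules, by 7.7 kcal/mol. Finally, in electronic energy in the gas phase, the change from B3LYP-D3(BJ)/def2-SVP to ωB97M-V/def2-TZVP//B3LYP-D3(BJ)/def2-SVP raises the barrier, counted from the separated molecules, by 7.3 kcal/mol.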